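How high is the barrier for this bicycle to lose dinitrogen, and which of the quoted numbers deserves that name?

Let us begin with the drawing: `CC(=O)O[C@H]1C(C)(C)[C@H:9]2[N:8]=[N:5][C@@H:7]1[CH:1]=[N:6]2>>CC(=O)O[C@H]1C(C)(C)[CH:9]=[N:6][CH:1]=[CH:7]1.[N:5]#[N:8]`. C7 carries N5 of the nitrogen bridge and stands beside the ring carbon that bears the ester group. C9 carries N8 and stands beside the ring carbon with its two methyl groups. C1 is bonded to C7 and double-bonded to N6, and N6 is bonded to C9.

As drawn, from left to right, this step is a retro-Diels-Alder loss of dinitrogen from the bicyclic adduct of an azine and an alkene.

Read the two sides against each other. C7-N5 and N8-C9 break. C7-C1 and C9-N6 rise to double bonds, N6-C1 drops to a single bond, and N5-N8 rises to a triple bond. The ester group and the two methyl groups stay on their ring carbons, and both of those carbons remain saturated in the product, `CC(=O)O[C@@H]1C=CN=CC1(C)C`.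

Now, what might one foresee from the structures alone? The forecaster pictured both carbon-nitrogen bonds stretching at a symmetric transition state. It expected that climb to call for thermal activation. The forecaster reasoned that the strong triple bond of dinitrogen would carry the reaction toward the products. It reasoned that the product ring would add no extra stabilisation, since two of its carbons would stay saturated. The forecaster concluded that the reaction energy should be negative.

To put a figure on the climb, here the level is ωB97M-V/def2-TZVP//B3LYP-D3(BJ)/def2-SVP in the gas phase, energies are told in electronic energy and a barrier is measured from the reactant at its lowest located minimum, save where something else is named. The calculation finds a barrier of 9.8 kcal/mol at ωB97M-V/def2-TZVP//B3LYP-D3(BJ)/def2-SVP in the gas phase, in electronic energy, above the reactant at its lowest located minimum. The blind forecast of 31.0 kcal/mol for the barrier in electronic energy above the reactant at its lowest located minimum at ωB97M-V/def2-TZVP//B3LYP-D3(BJ)/def2-SVP in the gas phase came out 21.2 kcal/mol too high.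

One saddle point can carry several quoted numbers, so let us walk along them patiently, starting from that bare electronic energy. Next on the ladder comes a barrier of 8.0 kcal/mol at ωB97M-V/def2-TZVP//B3LYP-D3(BJ)/def2-SVP in the gas phase, in electronic energy with zero-point energy, above the reactant at its lowest located minimum. Then stands a barrier of 8.2 kcal/mol at ωB97M-V/def2-TZVP//B3LYP-D3(BJ)/def2-SVP in the gas phase, in enthalpy, above the reactant at its lowest located minimum. The free energy enters with a barrier of 7.8 kcal/mol at ωB97M-V/def2-TZVP//B3LYP-D3(BJ)/def2-SVP in the gas phase, in free energy (harmonic, 1 atm), above the reactant at its lowest located minimum. The treatment of the low modes brings a barrier of 7.8 kcal/mol at ωB97M-V/def2-TZVP//B3LYP-D3(BJ)/def2-SVP in the gas phase, in free energy (low modes after Grimme, 1 atm), above the reactant at its lowest located minimum.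

A standard state is the reference concentration at which each dissolved species is counted in a free energy. On the molar reference the harmonic treatment yields a barrier of 7.8 kcal/mol at ωB97M-V/def2-TZVP//B3LYP-D3(BJ)/def2-SVP in the gas phase, in free energy (harmonic, 1 M), above the reactant at its lowest located minimum. The Grimme treatment there yields a barrier of 7.8 kcal/mol at ωB97M-V/def2-TZVP//B3LYP-D3(BJ)/def2-SVP in the gas phase, in free energy (low modes after Grimme, 1 M), above the reactant at its lowest located minimum.

As for the starting point of the count, the path also offers a barrier of 9.8 kcal/mol at ωB97M-V/def2-TZVP//B3LYP-D3(BJ)/def2-SVP in the gas phase, in electronic energy, above the minimum at the reactant end of the path.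

Where does the step lead? The path ends with a -34.9 kcal/mol reaction energy at B3LYP-D3(BJ)/def2-SVP in the gas phase, in electronic energy, between the minima at the two ends of the path. The same path shows a -36.7 kcal/mol reaction energy at ωB97M-V/def2-TZVP//B3LYP-D3(BJ)/def2-SVP in the gas phase, in electronic energy, between the minima at the two ends of the path. The calculation gives a -34.5 kcal/mol reaction energy at ωB97M-V/def2-TZVP//B3LYP-D3(BJ)/def2-SVP in the gas phase, in electronic energy, between the separate, relaxed molecules of the two sides. The blind forecast of -45.0 kcal/mol for the reaction energy in electronic energy between the separate, relaxed molecules of the two sides at ωB97M-V/def2-TZVP//B3LYP-D3(BJ)/def2-SVP in the gas phase came out 10.5 kcal/mol too low.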